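Take `Fc1ccc([C:6]#[N+:3][CH2-:7])cc1.CC(=O)[C:8]#[CH:2]>>CC(=O)[C:8]1=[CH:2][C:6](c2ccc(F)cc2)=[N:3][CH2:7]1` and look for the bonds to make and break: C6-C2 and C7-C8 are new on the product side, and no bond breaks as drawn. As drawn, from left to right, this step is a 1,3-dipolar cycloaddition of a nitrile ylide to an alkyne. On the left stand two molecules. The first is the nitrile ylide, with a carbon-nitrogen triple bond from C6 to N3, a formal plus charge on N3 and a formal minus charge on C7, its methylene carbon. C6 carries a para-fluorophenyl group. The second is the alkyne, a ketone whose triple bond runs from C2 to C8. C2 is the terminal carbon and carries one hydrogen, and C8 carries the acetyl group. On the right stands one molecule, a five-membered ring made of C6, C2, C8, C7 and N3. The new bond C6-C2 joins the aryl-bearing carbon of the ylide to the hydrogen-bearing end of the alkyne. The new bond C7-C8 joins the methylene carbon to the acetyl-bearing end. In the ring the alkyne's triple bond is drawn as the double bond C2-C8, and the ylide's triple bond as a double bond from C6 to N3. The formal charges on N3 and C7 are gone on the right. The level is B3LYP-D3(BJ)/def2-SVP in the gas phase, for geometries and harmonic frequencies too; both reaction energies are taken between the separate, relaxed molecules of the two sides, the reactant side's energy being taken off the product side's; throughout this class two molecules become one. The electronic reaction energy of this step, -98.6 kcal/mol, becomes -92.9 kcal/mol with zero-point energy: the correction amounts to +5.7 kcal/mol. Zero-point energy is what vibrations hold even at absolute zero; where two molecules join, part of their translation and rotation turns into new vibrations, which add to the product side's zero-point energy. For the 22,029 computed steps of whatever class in which two molecules become one, the largest with 28 non-hydrogen atoms, the correction has a median of +4.5 kcal/mol, and four in five lie between +3.4 kcal/mol and +5.6 kcal/mol; without a class to go by, the estimate is the electronic reaction energy plus 4.5 kcal/mol, give or take 1.1 kcal/mol. That margin comes from the classes counted, most of them cycloadditions, and holds less often outside them. +5.7 kcal/mol is the median correction of 296 counted steps of this one class; four in five of them lie from +5.4 kcal/mol to +6.4 kcal/mol; this step lies inside that range. The finer rule puts the reaction energy with zero-point energy of a further step of the class at its electronic reaction energy plus 5.7 kcal/mol, margin 0.7 kcal/mol (how far that range reaches from its median); neither margin says how accurate a reaction energy is at this level: each measures the spread of the correction. For this step the coarser estimate is -94.1 kcal/mol, the computed value -92.9 kcal/mol: 1.2 kcal/mol away, outside the coarser rule's margin of 1.1 kcal/mol. With the class's median, -98.6 kcal/mol plus 5.7 kcal/mol, the estimate for this step, -92.9 kcal/mol, meets the computed value to the tenth; here the class's rule comes nearer.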